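Start from the drawing, `C[N+:8](=[CH2:9])[CH2-:3].CO[C:4](C)=[CH2:7]>>CO[C@@:4]1(C)[CH2:3][N:8](C)[CH2:9][CH2:7]1`: N8 carries a methyl group and links two methylene ends, C3 and C9, while C4 carries a methoxy group and a methyl group and C7 is a bare methylene end. As drawn, from left to right, this step is a 1,3-dipolar cycloaddition of an azomethine ylide to an alkene. In `[CH2:9]=[N+:8]([CH2-:3])C`, N8 bears the formal plus charge, C3 bears the formal minus charge, and C9-N8 is drawn double; in `[CH2:7]=[C:4](C)OC` the double bond is C7-C4. Two bonds form, C9-C7 and C3-C4. C9-N8 drops to a single bond, and C7-C4 drops to a single bond. New in `CO[C@:4]1(C)[CH2:7][CH2:9][N:8](C)[CH2:3]1` is a neutral five-membered ring, and C4 now bears the methoxy group, the methyl group, C3 and C7. On geometries from B3LYP-D3(BJ)/def2-SVP throughout: electronic energies in the gas phase, with barriers from the separated molecules. This step's barrier is 2.7 kcal/mol at B3LYP-D3(BJ)/def2-SVP and 6.7 kcal/mol at B3LYP-D3(BJ)/def2-TZVP: it moves by +4.0 kcal/mol. Among the 61 steps of its class computed alike the median move is +3.4 kcal/mol; between +2.9 kcal/mol and +4.0 kcal/mol lie eight of ten: this step lies at the upper edge of that span. With the median of the class added, the barrier at B3LYP-D3(BJ)/def2-SVP met the one at B3LYP-D3(BJ)/def2-TZVP within 0.6 kcal/mol in eight of ten or more of the counted steps; the same sum and allowance serve for a next step computed alike. For this step the sum of 2.7 kcal/mol and the median is 6.1 kcal/mol; the barrier at B3LYP-D3(BJ)/def2-TZVP is 6.7 kcal/mol, 0.6 kcal/mol away, within the allowance; without the median the distance is 4.0 kcal/mol. This step is not among the 61 steps counted.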